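The starting material is `[H]/N=[C:9](/C)[C:6](C)([CH:5]=[CH2:8])C=O`. One carbon, C6, carries four carbon groups: a methyl group, an aldehyde group, a vinyl group and the imine carbon C9 with its own methyl group. The product is `[H]/N=C(/C)C/C=C(\C)C=O`, and with labels the change is `[H]/N=[C:9](/C)[C:6](C)(C=O)[CH:5]=[CH2:8]>>[H]/N=[C:9](/C)[CH2:8]/[CH:5]=[C:6](\C)C=O`.

Reading the two drawings side by side, the imine carbon has moved. In the reactant C9 is bonded to C6. In the product it is bonded to C8, the outer carbon of the old vinyl group. So C9-C6 breaks and C8-C9 forms. The double bond moves too: C8-C5 drops to a single bond, and C6-C5 rises to a double bond. The new double bond stands next to the aldehyde group, and C8 ends as a methylene group between the imine carbon and the alkene.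

C9 leaves one end of the three-carbon unit C6, C5, C8 and arrives at the other end. The reacting atoms are then C9, C6, C5 and C8, and at the transition state they form a ring of four atoms. Nothing is added to the molecule and nothing leaves it; the hydrogens stay where they are drawn.

What does it cost to carry an imine carbon across in this way? A word on conventions comes with the question: energies are given in electronic energy at ωB97M-V/def2-TZVP//B3LYP-D3(BJ)/def2-SVP in the gas phase, unless something else is named, and a barrier is counted from the minimum at the reactant end of the path. For this shift the calculation finds a barrier of 63.5 kcal/mol in electronic energy above the minimum at the reactant end of the path at ωB97M-V/def2-TZVP//B3LYP-D3(BJ)/def2-SVP in the gas phase. Where does the product lie against the starting material? The two ends of the path are separated by a reaction energy of -5.7 kcal/mol in electronic energy between the minima at the two ends of the path at ωB97M-V/def2-TZVP//B3LYP-D3(BJ)/def2-SVP in the gas phase.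

How near to that barrier does one come with related reactions alone in hand, and nothing computed for this molecule? That needs a class to lean on.

What makes these reactions one class: C8-C9 forms, C9-C6 breaks, and C6-C5 and C8-C5 change their bond order; one reactant molecule; the RGD1 data set, computed anew at B3LYP-D3(BJ)/def2-SVP. Nothing else is shared by rule. The numbers of the class are counted over 55 of the reactions of this class from the RGD1 data set that we have computed anew, each with a path of our own that joins its two ends.

Across that set the calculations give a median barrier of the class of 66.0 kcal/mol in electronic energy above the minimum at the reactant end of the path. The upper end of the spread is marked by a 90th-percentile barrier of the class of 89.3 kcal/mol. The reaction energies of the set come with a median reaction energy of the class of 6.2 kcal/mol in electronic energy.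

Turning to our own case, the class card's estimate of 66.2 kcal/mol for the barrier in electronic energy above the minimum at the reactant end of the path at ωB97M-V/def2-TZVP//B3LYP-D3(BJ)/def2-SVP in the gas phase, made without this reaction, came out 2.7 kcal/mol too high. How far can such a figure be trusted in general? The test of the card on itself yields a mean absolute error of 13.1 kcal/mol for the card's own estimate of the barrier in electronic energy (the median of the other members), each member left out in turn. In the same test, for 7% of the members the left-out estimate lies within two kcal/mol of the calculated barrier.

The lengths remain. How far apart are the carbons while C9 is on its way? In the set, the breaking bond shows a median C9-C6 length of 1.94 Å at the transition states of the class and a 90th-percentile C9-C6 length of 2.33 Å. For the breaking bond of this molecule, the class card's estimate of 1.94 Å for C9-C6 at the transition state, made without this reaction, came out 0.55 Å too short. For the forming bond, the class card's estimate of 1.95 Å for C8-C9 at the transition state, made without this reaction, came out 0.47 Å too short. The optimised saddle point itself has C8-C9 at 2.42 Å and C9-C6 at 2.49 Å at the transition state.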